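`CC/[CH:3]=[CH:2]/[O:8][CH2:6]/[CH:9]=[CH:4]\C>>CC[C@H:3]([C@@H:4](C)[CH:9]=[CH2:6])[CH:2]=[O:8]`

`CO/[CH:3]=[CH:2]/[O:8][CH2:6]/[CH:9]=[CH:4]\C>>CO[C@H:3]([C@@H:4](C)[CH:9]=[CH2:6])[CH:2]=[O:8]`

One class holds both reactions shown: taken from left to right as drawn, either one is a Claisen-type [3,3]-sigmatropic rearrangement of an allyl vinyl or allyl aryl ether, sulfide or amine.

The working part is common to the ethyl member and the methoxy member: the chain C3, C2, O8, C6, C9, C4, with a methyl group on C4. On the left-hand side each member is an open-chain ether, in which O8 joins the alkene carbon C2 to C6, and C6 carries the alkene carbon C9. On the right-hand side each member is an aldehyde that also carries a terminal alkene. C3-C4 forms and O8-C6 breaks. C2-O8 rises to a double bond, the aldehyde carbonyl, and C3-C2 drops to a single bond. C6-C9 rises to a double bond and C9-C4 drops to a single bond. The one group changed stands on C3: ethyl in the ethyl member, methoxy in the methoxy member. That puts it on an atom whose bonds change, on each side: on the left on the alkene carbon C3, on the right on the carbon that holds the new bond to C4, next to the aldehyde carbon C2.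

Either member's reaction energy is a difference between the reactant and the product, each at its lowest located minimum: right-hand side less left-hand side; the four reaction energies are electronic energies, computed at B3LYP-D3(BJ)/def2-SVP; the structures of reactants and products were optimised once, in the gas phase, and both media use them; lower means further towards the negative; at 1.0 kcal/mol or less apart, two reaction energies are too close to call.

In the gas phase, -14.0 kcal/mol is computed as the reaction energy of the ethyl member, -16.3 kcal/mol as that of the methoxy member; the methoxy member's reaction energy is the lower of the two, by 2.3 kcal/mol.

In a conductor-like polarizable continuum model of toluene the reaction energy of the ethyl member is -14.6 kcal/mol and that of the methoxy member -16.5 kcal/mol: a difference of 1.9 kcal/mol, and the methoxy member lies lower.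

Subtracting the ethyl member's reaction energy from the methoxy member's gives the energy of a formal exchange: the methoxy member's reaction forwards, the ethyl member's backwards.

Putting the conductor-like model of toluene in place of the gas phase shifts the ethyl member's reaction energy by -0.6 kcal/mol and the methoxy member's by -0.2 kcal/mol; the difference reads -2.3 kcal/mol in the gas phase and -1.9 kcal/mol in the conductor-like model of toluene and so changes by 0.4 kcal/mol.

For this class the count runs over 1,477 pairs, which draw on 1,515 reactions: signs aside, the median is 0.6 kcal/mol for a reaction energy's shift and 0.3 kcal/mol for a difference's change, and 0.6 kcal/mol bounds the change in eight pairs out of ten; a lower member can be named in the gas phase in 1,083 pairs: in the conductor-like model of toluene the same member is lower in 1,015, the other in none, and the call is too close in 68; that count includes this pair.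

If a further pair from the class is to be judged, take the difference in the conductor-like model of toluene to be its value in the gas phase: within 0.6 kcal/mol of that value eight times out of ten; of the 1,083 ranked pairs the ranking survives in 1,015; one reaction energy alone shifts by 0.6 kcal/mol in the median, at least double the 0.3 kcal/mol of a difference; agreement between the two settings is counted; the accuracy of the continuum model is a separate matter.

The rule, applied to this pair, misses by 0.4 kcal/mol, within the 0.6 kcal/mol allowed; the methoxy member stays the lower member, in the gas phase and in the conductor-like model of toluene.

How often such an estimate holds was counted on some computed cases of the class; for further cases it may hold less often.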